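Student: What happens to the atoms in this step, and how far can I carry its barrier over to a next step of the same kind?

Tutor: Start with the reaction as drawn, and with what sits at the reacting atoms: `FC(F)(F)c1ccc([N:2]=[N+:5]=[N-:7])cc1.C[C:4]#[C:8]Br>>C[c:4]1[n:7][n:5][n:2](-c2ccc(C(F)(F)F)cc2)[c:8]1Br`. The step drawn here, read from left to right, is a 1,3-dipolar cycloaddition of an azide to an alkyne.

The azide is a chain of three nitrogens: N2, N5 and N7. N2 is the end bonded to a benzene ring, and that ring carries a trifluoromethyl group para to the azide. N5 is the middle nitrogen and bears the formal positive charge. N7 is the free end, with the formal negative charge and no substituent. The alkyne is a small molecule of three carbons and one bromine. Its triple bond joins C4 and C8. C4 bears a methyl group, C8 bears the bromine, and neither of these two carbons has a hydrogen.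

Two bonds form, one at each end of the azide. N2-C8 forms between the nitrogen bearing the benzene ring and the carbon bearing the bromine. N7-C4 forms between the free nitrogen and the carbon bearing the methyl group. Three further bonds are drawn differently on the two sides. N2-N5 and N5-N7 are double bonds in the azide as drawn and aromatic ring bonds in the product. C8-C4 is a triple bond in the alkyne as drawn and a ring bond in the product. Nothing leaves: every atom of both molecules stands in the product.

What is new in the product is one ring of five atoms, three nitrogens and two carbons. On that ring N2 now bears the benzene ring, C8 the bromine and C4 the methyl group, while N5 and N7 bear no substituent.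

Gas phase, electronic energies, barriers from the separated molecules; the geometries come from B3LYP-D3(BJ)/def2-SVP. 15.4 kcal/mol at B3LYP-D3(BJ)/def2-SVP, 18.5 kcal/mol at B3LYP-D3(BJ)/def2-TZVP: this step's barrier moves by +3.1 kcal/mol between the two. Its class, 131 steps computed alike, has a median of +3.6 kcal/mol for that change, with eight of ten from +3.0 kcal/mol to +4.9 kcal/mol: this step lies inside that span. A next step of this class computed alike: its barrier at B3LYP-D3(BJ)/def2-SVP plus the class's median, give or take 1.3 kcal/mol, is what to expect at B3LYP-D3(BJ)/def2-TZVP: it held in eight of ten or more of these steps. For this step the sum is 19.0 kcal/mol and the barrier at B3LYP-D3(BJ)/def2-TZVP 18.5 kcal/mol: 0.5 kcal/mol apart, within the allowance; with nothing added the two barriers lie 3.1 kcal/mol apart; this step is one of the 131 steps counted.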